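`FC(F)(F)[C:4]#[N+:7][O-:3].C/[CH:6]=[N:1]/c1ccccc1`

The bonds at issue, C4-N1 and O3-C6 to be made and none to be broken outright, stand in the reaction as drawn: `FC(F)(F)[C:4]#[N+:7][O-:3].C/[CH:6]=[N:1]/c1ccccc1>>C[C@@H:6]1[O:3][N:7]=[C:4](C(F)(F)F)[N:1]1c1ccccc1`. As drawn, from left to right, this step is a 1,3-dipolar cycloaddition of a nitrile oxide to an imine. The nitrile oxide `FC(F)(F)[C:4]#[N+:7][O-:3]` is an open chain: the trifluoromethyl group stands on C4, C4 is joined by a triple bond to N7, and N7 is joined to O3. N7 bears a formal positive charge and O3 a formal negative charge. The imine `C/[CH:6]=[N:1]/c1ccccc1` has its double bond between N1 and C6. N1 bears a phenyl group and C6 bears a methyl group and a hydrogen, with the phenyl and methyl groups drawn on opposite sides of that double bond. The product `C[C@@H:6]1[O:3][N:7]=[C:4](C(F)(F)F)[N:1]1c1ccccc1` is a neutral molecule with a five-membered ring, which runs from O3 to N7, C4, N1 and C6 and back to O3. In this ring, C4-N1 joins the former nitrile carbon to the former imine nitrogen, and O3-C6 joins the oxygen of the nitrile oxide to the former imine carbon. C4-N7, a triple bond in the nitrile oxide, is a double bond in the product, and N1-C6 drops to a single bond. N1 now has three bonds to carbon: to C4, to C6 and to the phenyl ring. C6 now carries four different substituents, namely O3, N1, the methyl group and the hydrogen, and the product is drawn with one defined configuration at that centre. One set of geometries, optimised at B3LYP-D3(BJ)/def2-SVP, serves both levels; reaction energies are differences between the separate, relaxed molecules of the two sides; electronic energies in the gas phase are used throughout. For this step the calculation gives a reaction energy of -43.3 kcal/mol at B3LYP-D3(BJ)/def2-SVP and of -47.5 kcal/mol at ωB97M-V/def2-TZVP; the shift is -4.2 kcal/mol. For this class (74 counted steps), the shift has a median of -4.7 kcal/mol, eight of ten from -6.1 kcal/mol to -3.9 kcal/mol; this step is among those counted and lies inside that span. As to a further step of the class, take 4.7 kcal/mol off its reaction energy at B3LYP-D3(BJ)/def2-SVP to estimate the one at ωB97M-V/def2-TZVP, with a margin of 1.4 kcal/mol, as far as that span reaches from the median; the margin is on the shift between the two levels alone, not on how accurate either level is. Applied to this step, the rule turns -43.3 kcal/mol into -48.0 kcal/mol (less 4.7 kcal/mol), where ωB97M-V/def2-TZVP gives -47.5 kcal/mol, a gap of 0.5 kcal/mol, inside the margin.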